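I write the reaction down: `Br[C:2]#[N+:5][O-:6].c1coc([C:1]2=[CH:4]CCC2)c1>>Br[C:2]1=[N:5][O:6][C@@H:4]2CCC[C@:1]12c1ccco1`. Two bonds have to be made: C2-C1 and O6-C4. No bond breaks. C1-C4 drops to a single bond. C2-N5 is drawn triple on the left and double on the right. As drawn, from left to right, this step is a 1,3-dipolar cycloaddition of a nitrile oxide to an alkene.

I check the partners atom by atom. In the small one, C2 carries the bromine and is joined to N5. N5 carries a formal plus charge and O6 a formal minus charge. C2, N5 and O6 make a chain of three atoms, and its two ends are the atoms that take new bonds. In the other partner, C1 and C4 are the two alkene carbons of a five-membered carbocycle. C1 holds the furan ring. C4 holds a hydrogen. C1 and C4 are neighbours, so the two new bonds close a ring.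

I walk that ring in the product: C1, C2, N5, O6, C4, and back to C1. That makes five atoms. C2 is bonded to C1, the carbon with the furan ring. O6 is bonded to C4, the carbon with the hydrogen. The bromine stays on C2. The product has two fused five-membered rings, with the furan ring hanging from C1.

That settles the connectivity. Now I fix my terms for the numbers: unless the sentence names something else, read every energy as electronic energy at B3LYP-D3(BJ)/def2-SVP in the gas phase and every barrier as measured from the complex of the two partners. Also, by bond order is meant the Wiberg bond order in the IAO basis.

Where does the transition state lie? The transition state is reached at 29% of the stretch of the path in which the bonds change. I look at C2-C1 and O6-C4 at that spot. At 29% of the stretch of the path in which the bonds change, the electronic energy at B3LYP-D3(BJ)/def2-SVP in the gas phase is 13.0 kcal/mol above the complex of the two partners, with C2-C1 at 2.31 Å (bond order 0.23), O6-C4 at 2.32 Å (0.21).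

How high is the barrier? The calculation gives a barrier that comes to 13.0 kcal/mol above the complex of the two partners, in electronic energy at B3LYP-D3(BJ)/def2-SVP in the gas phase. Beside it stands a barrier that comes to 15.8 kcal/mol above the complex of the two partners, in electronic energy at ωB97M-V/def2-TZVP//B3LYP-D3(BJ)/def2-SVP in the gas phase.

How far have the two forming bonds come in bond order at that saddle point? At the transition state the two forming bonds stand, on average, at 24% of their change in bond order; under 40% counts as early and over 60% as late, so it is early; the per cent of the stretch measures something else, the place on the way.

I commit to a single picture of the path. Along the path the bonds change in one stage.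

I keep my eye on C2-C1 and O6-C4. At 77% of the stretch of the path in which the bonds change, the electronic energy at B3LYP-D3(BJ)/def2-SVP in the gas phase is 12.6 kcal/mol below the complex of the two partners, with C2-C1 at 1.77 Å (bond order 0.79), O6-C4 at 1.86 Å (0.69). From the point at 77% of that stretch the energy has 28.3 kcal/mol yet to fall to the minimum at the product end of the path. The step comes out with a reaction energy that comes to -40.9 kcal/mol between the minima at the two ends of the path, in electronic energy at B3LYP-D3(BJ)/def2-SVP in the gas phase. With the geometries unchanged, a better level, ωB97M-V/def2-TZVP, gives this step a reaction energy of -51.6 kcal/mol.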